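What has to be known before any number? The reaction as drawn: `c1c2c(c(F)cc1F)n(cc(-c1sc(nc1)N)c2=O)C[C:5]#[CH:1].C(c1ccc(F)cc1)[N:3]=[N+:2]=[N-:4]>>[n:4]1[cH:1][c:5](Cn2cc(c(c3cc(F)cc(F)c23)=O)-c2cnc(N)s2)[n:3]([n:2]1)Cc1ccc(cc1)F`. The forecaster thought first that neither partner was strongly activated. As drawn, the step is a cycloaddition of an azide to a terminal alkyne that gives the 1,5-triazole. The forecaster had the structures, the changing bonds, the method and what was asked, but no number. Two bonds form, C1-N4 and C5-N3. C1 is the alkyne carbon that bears hydrogen, and C5 is the alkyne carbon joined to the methylene on the ring nitrogen. N3 bears the fluorobenzyl group, and N4 is the terminal nitrogen of the azide.

How high should the barrier be? The forecaster expected the saturated methylene to leave the alkyne with only a mild inductive pull from the ring nitrogen. The azide was thought to be of a plain alkyl type. The forecaster expected the cost to lie chiefly in bending the azide and the alkyne. What of the reference for the barrier? The forecaster assumed that the large partners could attract each other through the amino group and the carbonyl. Some of that attraction should be lost at the transition state, and that loss should raise the barrier somewhat. Against this, the forecaster thought that some contacts could survive. The forecaster concluded with one value for the barrier.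

And the lengths of the new bonds? The forecaster reasoned that substituents on both C5 and N3 would hinder their approach. C1 and N4 should meet unhindered. From this the forecaster expected C1-N4 to be the shorter bond and C5-N3 to be the longer one.

Now the calculation. What does an energy here refer to? Gas-phase electronic energy is meant, measured from the partners' complex. Both energies and geometries were obtained with a neural network potential, OrbMol v2. The potential approximates ωB97M-V with def2-TZVPD. Geometries and energies both include a correction from a small network taught on like steps at the potential's target DFT level. How high, then, is the step? The reactants face a barrier that comes to 23.5 kcal/mol. The blind guess of 23.0 kcal/mol for the barrier was 0.5 kcal/mol too low. What separates the reactant side from the product side? Here the calculation reports a reaction energy that comes to -70.3 kcal/mol, between the minima at either end. A single conformer and arrangement of the partners was followed, and a lower one is not ruled out.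

Any talk of how far a bond has changed needs a measure: charges and Wiberg bond orders stem from GFN2-xTB. How much multiple-bond character do the old bonds show at the transition state? The alkyne shows a bond order of 2.58 for C1-C5 at the saddle. The azide chain shows a bond order of 1.47 for N3-N2 and a bond order of 2.06 for N2-N4.

What of the new bonds? The terminal pair carries a bond order of 0.30 for C1-N4. The optimised structure shows C1-N4 at 2.10 Å in the transition structure. The forecast of 2.12 Å for C1-N4 was 0.02 Å too long. The product has C1-N4 measuring 1.36 Å at the path's product end.

The remaining new bond needs the same questions. Its atoms carry a bond order of 0.24 for C5-N3 in the transition state. The product has C5-N3 at 1.35 Å in the path's last minimum, against a C5-N3 distance of 2.16 Å at the transition state. The guess of 2.26 Å for C5-N3 was 0.10 Å too long.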